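Seeing `CC[C:8](C(=O)OC)=[N+:4]=[N-:2].CC(=O)[C:5]#[CH:6]>>CC[C@@:8]1(C(=O)OC)[N:4]=[N:2][C:5](C(C)=O)=[CH:6]1`, the forecaster thought first of a diazo group meeting an alkyne with a ketone on it. As drawn, from left to right, this step is a 1,3-dipolar cycloaddition of a diazo compound to an alkyne. Partner A is `CC[C:8](=[N+:4]=[N-:2])C(=O)OC`, which bears N2, N4 and C8, and partner B is `[CH:6]#[C:5]C(C)=O`, which bears C5 and C6.

Read atom by atom, the drawing has C8 carrying an ethyl group and the methyl ester, and N2 as the outer nitrogen of the diazo group. C6 is the end of the triple bond and bears a hydrogen, while C5 carries the ketone. Two bonds form, C8-C6 and N2-C5, and they close a five-membered ring of C8, N4, N2, C5 and C6. C8-N4 drops to a single bond, and C6-C5 drops to a double bond.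

The forecaster mistook N2 for the nucleophilic end, which in a diazo group is the carbon, C8. The forecaster judged C6 to be the most electron-poor site of partner B. It reasoned that C8-C6 should be the bond furthest along at the transition state. It expected N2-C5 to trail, at a less electrophilic carbon, and pictured that contact as distinctly longer. For the height of the climb, the ester would take electron density from the diazo group and make it a weaker partner. The ethyl group on C8 should get in the way a little. The ketone on the alkyne was thought to make up for this. Bending the linear alkyne should cost energy as well, the forecaster argued. From these points the forecaster inferred a value for the barrier. The forecaster judged bond formation to be roughly midway at the transition state and expected a central one.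

Now the optimised structure. The saddle point has a single imaginary frequency of 427i cm-1. The structure has C8-C6 measuring 2.10 Å at the transition state, and the forecast of 2.22 Å for C8-C6 turned out 0.12 Å too long, which counts as a hit. At the other side of the ring it has N2-C5 measuring 2.42 Å. The forecast of 2.62 Å for N2-C5 turned out 0.20 Å too long. For scale, the path ends with C8-C6 measuring 1.50 Å at the product end of the path and N2-C5 measuring 1.43 Å.

How far have the bonds come at the saddle point? Charges are IAO charges and bond orders are Wiberg bond orders in the IAO basis, at B3LYP-D3(BJ)/def2-SVP. The two forming bonds stand at a bond order of 0.37 for C8-C6 at the transition state and a bond order of 0.21 for N2-C5. Among the bonds of the partners themselves, the same structure has a bond order of 1.20 for C8-N4, a bond order of 2.47 for C6-C5 and a bond order of 2.35 for N4-N2. In terms of progress, C8-C6 has made 36% of its change in bond order, and N2-C5 has made 20% of its change in bond order. On average the two forming bonds stand at 28% of their change in bond order. The blind forecast that the transition state would be central does not hold: this is an early transition state. Across the saddle point, C8-C6 makes up 66% of the stretching of the two forming bonds in the imaginary mode, and N2-C5 makes up 34% of the stretching of the two forming bonds in the imaginary mode.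

Next, the charge on each partner. Partner A has given up 0.16 e of charge at the transition state, and partner B has taken up 0.16 e of charge at the transition state.

That leaves the energies. Here the level is ωB97M-V/def2-TZVP//B3LYP-D3(BJ)/def2-SVP in the gas phase, energies are told in electronic energy and a barrier is measured from the complex of the two partners, save where something else is named. On the orbital side, the gap from the HOMO of partner A to the LUMO of partner B at B3LYP-D3(BJ)/def2-SVP, 4.6 eV, is smaller than the gap from the HOMO of partner B to the LUMO of partner A at B3LYP-D3(BJ)/def2-SVP, 5.6 eV. The whole step comes to a -45.4 kcal/mol reaction energy at ωB97M-V/def2-TZVP//B3LYP-D3(BJ)/def2-SVP in the gas phase, in electronic energy, between the minima at the two ends of the path.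

What does it cost to reach the saddle point? Each partner has to change shape on the way. The electronic distortion energy of partner B at B3LYP-D3(BJ)/def2-SVP in the gas phase, 8.4 kcal/mol, is smaller than that of partner A, 17.8 kcal/mol. The 17.8 kcal/mol of electronic energy to distort partner A, the 8.4 kcal/mol of electronic energy to distort partner B and the electronic interaction energy of -17.9 kcal/mol between them add up to the barrier of 8.3 kcal/mol in electronic energy above the separated molecules at B3LYP-D3(BJ)/def2-SVP in the gas phase.

The climb to the saddle point comes to an 18.2 kcal/mol barrier at ωB97M-V/def2-TZVP//B3LYP-D3(BJ)/def2-SVP in the gas phase, in electronic energy, above the complex of the two partners. The blind forecast of 15.0 kcal/mol for the barrier in electronic energy above the complex of the two partners at ωB97M-V/def2-TZVP//B3LYP-D3(BJ)/def2-SVP in the gas phase turned out 3.2 kcal/mol too low.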